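A: Start with what the forecaster could see: the drawn reactant `O[C:4]1=[CH:9][CH2:3][O:5]1`, the two products `C=O` and `C#CO`, and the list of bonds that change. It saw no energy, no length and no bond order from any calculation.

B: And what do the drawings alone say?

A: The reactant is a ring of four atoms, O5, C4, C9 and C3, with a hydroxyl group on C4. C3-C9 breaks and C4-O5 breaks. C3-O5 rises to a double bond, and what is left of the ring is the alkyne that carries the hydroxyl group.

B: How did the forecaster argue toward a barrier?

A: The forecaster reasoned that a cleavage of a four-membered ring into two pieces in this manner is disfavoured by its orbitals. It reasoned that opening the small ring should give some energy back, but that the climb would stay demanding all the same. The forecaster thought that turning the double bond of the ring into a triple bond would cost energy. From that cost it expected a transition state lying toward the product side, a late one.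

B: And the two breaking bonds?

A: The forecaster argued that O5 could take the electron pair along as C4-O5 stretches. It thought that the lone pairs of the hydroxyl group would ease the deficiency left at C4. The carbon-oxygen bond was therefore expected to be very long at the saddle point. The forecaster pictured no such help for C3-C9, and it expected that bond to be stretched by a smaller amount.

B: Then the geometry. Where do the two bonds start?

A: The optimised reactant has C3-C9 at 1.51 Å at the reactant end of the path and C4-O5 at 1.37 Å. At the saddle point, where the reacting atoms form a ring of four atoms, the carbon-carbon bond stands as C3-C9 at 1.79 Å at the transition state. The forecast of 1.90 Å for C3-C9 came out 0.11 Å too long, which counts as a hit.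

B: The carbon-oxygen bond?

A: The same structure shows C4-O5 at 2.14 Å. For this distance, the forecast of 2.30 Å for C4-O5 came out 0.16 Å too long.

B: Is it a proper saddle point?

A: It has a single imaginary frequency of 1062i cm-1, and the path runs in one stage.

B: Now the height of it. In which convention?

A: Throughout, energies are given in electronic energy at ωB97M-V/def2-TZVP//B3LYP-D3(BJ)/def2-SVP in the gas phase, unless something else is named, and a barrier is counted from the minimum at the reactant end of the path. Across the three functionals, the barrier in electronic energy above the minimum at the reactant end of the path in the gas phase, always with the saddle point and the minima on both sides as optimised at B3LYP-D3(BJ)/def2-SVP, comes to 76.3 kcal/mol at B3LYP-D3(BJ)/def2-SVP, 76.4 kcal/mol at M06-2X/def2-TZVP and 75.6 kcal/mol at ωB97M-V/def2-TZVP. The blind forecast of 55.0 kcal/mol for the barrier in electronic energy above the minimum at the reactant end of the path at ωB97M-V/def2-TZVP//B3LYP-D3(BJ)/def2-SVP in the gas phase came out 20.6 kcal/mol too low.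

B: What lies at the product end?

A: The two fragments come with a reaction energy of 28.6 kcal/mol in electronic energy between the minima at the two ends of the path at ωB97M-V/def2-TZVP//B3LYP-D3(BJ)/def2-SVP in the gas phase.

B: How far have the bonds come at the top?

A: One definition is needed here: bond orders are Wiberg bond orders in the IAO basis and charges are IAO charges, at B3LYP-D3(BJ)/def2-SVP. By that count, C3-C9 has made 45% of its change in bond order at the transition state, and C4-O5 has made 88% of its change in bond order. Over both, the two breaking bonds have made 67% of their change in bond order on average.

B: Which leaves the place of the saddle point along the path.

A: On that question, the blind forecast that the transition state would be late holds: the transition state is late.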